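How high is the barrier in this step, and how long are the two new bonds at the saddle point?

Let us begin with the drawn structures: `O(c1ccc(c(OC)c1)C(=O)/[CH:1]=[CH:8]/c1ncccc1)C.[CH:7]1=[CH:5]C[CH:2]=[CH:6]1.c1c(C(F)(F)F)cc(cc1NC(=S)Nc1cc(cc(c1)C(F)(F)F)C(F)(F)F)C(F)(F)F>>[CH:6]1[C@@H:2]2C[C@@H:5]([C@H:8]([C@@H:1]2C(c2c(OC)cc(cc2)OC)=O)c2ccccn2)[CH:7]=1.c1(cc(C(F)(F)F)cc(c1)NC(=S)Nc1cc(cc(C(F)(F)F)c1)C(F)(F)F)C(F)(F)F`. In the substrate a double bond joins C1 and C8. C1 carries the ketone carbonyl and C8 carries the pyridine ring. In the cyclopentadiene C5-C7 and C6-C2 are double bonds, C7-C6 is a single bond between them, and a methylene group closes the ring. The diaryl thiourea is the same on both sides of the arrow. In the product two bonds have formed, C8-C5 and C1-C2. C1-C8, C5-C7 and C6-C2 drop to single bonds, and C7-C6 rises to a double bond.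

In kind, the step is a Diels-Alder reaction of an unsaturated carbonyl compound with a thiourea beside it.

The forecaster saw the drawings, the bonds that change, the method and what was asked, and no number. It reasoned that the diaryl thiourea should bind the carbonyl oxygen and activate the alkene. The forecaster judged that the ketone should be the stronger electron sink, and that the pyridine ring should be the weaker acceptor pulling the other way. It thought the dimethoxyaryl group should dampen the ketone somewhat, and that thiourea binding should restore much of the polarization. The forecaster reasoned that C8 should be the more electrophilic alkene carbon because it lies beta to the carbonyl. It expected the diene terminus C5 to attack C8 first, with charge flowing from the diene into the bound substrate. It expected C8-C5 to be the shorter bond at the transition state and C1-C2 to be clearly longer.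

For the barrier, the forecaster reasoned that a disubstituted alkene should react less readily than a simple vinyl ketone. It thought conjugation with both aryl groups would be partly given up. It expected activation by the thiourea to offset part of this cost. The forecaster assumed that the partners would lie together before reaction in the gas phase, and that this would remove any apparent benefit of association.

Now to the calculation. Both energies and geometries come from OrbMol v2, a neural network potential. The potential approximates ωB97M-V/def2-TZVPD. A small network trained on like steps at the potential's target DFT level corrected both geometries and energies. In what comes next, the scale is gas-phase electronic energy, from the minimum on the reactant side; at the reactant end the molecules form one complex.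

This step has a barrier of 15.5 kcal/mol. The blind forecast of 15.0 kcal/mol for the barrier proved 0.5 kcal/mol too low. As a whole, the step comes with a reaction energy of -21.6 kcal/mol from start to end of the path, where the products lie together as one complex. A single arrangement and conformer of the partners was followed, and a lower one is not ruled out.

Next come the bonds themselves. The bond orders are Wiberg's, taken from GFN2-xTB. The saddle point shows C8-C5 with a bond order of 0.39 in the transition structure and C1-C2 with a bond order of 0.20. Between the alkene carbons stands C1-C8 with a bond order of 1.38. Around the diene carbons stand C5-C7 with a bond order of 1.41, C7-C6 with a bond order of 1.38 and C6-C2 with a bond order of 1.52.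

In the product the computation returns C8-C5 of length 1.57 Å at the path's end and a C1-C2 distance of 1.58 Å at the path's end.

The transition state has C8-C5 at 2.05 Å in the transition state. The guess of 2.05 Å for C8-C5 came out right to the printed digit. The same structure shows C1-C2 at 2.44 Å at the saddle point. The guess of 2.60 Å for C1-C2 was 0.16 Å too long. The drawing leaves out a hydrogen bond from a hydrogen on nitrogen of the diaryl thiourea to a carbonyl oxygen, present at all three points. Not drawn is a hydrogen bond at all three points, from another hydrogen on nitrogen of the diaryl thiourea to a carbonyl oxygen. The carbonyl group on the alkene lies under the diene (endo), and the other approach is not told here.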